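`C[C:1](C)=[N+:5]=[N-:3].CC[C:2]#[C:7]C`

Let us draw the ring of five atoms in which the bonds change, C1, N5, N3, C7 and C2, and write the whole reaction beneath it: `C[C:1](C)=[N+:5]=[N-:3].CC[C:2]#[C:7]C>>CC[C:2]1=[C:7](C)[N:3]=[N:5][C:1]1(C)C`. On the left, C1 carries two methyl groups and is doubly bonded to the central nitrogen N5, which is doubly bonded to the terminal N3. In the second molecule, C2 bears an ethyl group and C7 a methyl group, with a triple bond between them. Two bonds form: C1-C2 and N3-C7. C1-N5 drops to a single bond. C2-C7, drawn triple on the left, is drawn double on the right.

The step drawn here, read from left to right, is a 1,3-dipolar cycloaddition of a diazo compound to an alkyne.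

We have one saddle point to talk about and several numbers on offer for it. How high is the barrier to this ring? In which kind of energy do we quote it, and from which zero? How far does the number move when we change the level?

Before any number, we fix our convention: unless the sentence names something else, read every energy as electronic energy at ωB97M-V/def2-TZVP on geometries from B3LYP-D3(BJ)/def2-SVP in the gas phase and every barrier as measured from the separated molecules. With that settled, the calculation finds a barrier that comes to 15.4 kcal/mol in electronic energy above the separated molecules at ωB97M-V/def2-TZVP//B3LYP-D3(BJ)/def2-SVP in the gas phase.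

Now we go through the kinds of energy, one at a time, starting from that bare electronic energy. Zero-point energy is the energy of vibration that a molecule keeps even in its lowest state. With it on the board, we write a barrier that comes to 16.5 kcal/mol in electronic energy with zero-point energy above the separated molecules at ωB97M-V/def2-TZVP//B3LYP-D3(BJ)/def2-SVP in the gas phase. Seen from the level of the geometries, the barrier, counted from the separated molecules, rises by 1.1 kcal/mol when electronic energy with zero-point energy takes the place of electronic energy at B3LYP-D3(BJ)/def2-SVP in the gas phase.

Enthalpy is the next entry, and here we write a barrier that comes to 15.8 kcal/mol in enthalpy above the separated molecules at ωB97M-V/def2-TZVP//B3LYP-D3(BJ)/def2-SVP in the gas phase. Seen the same way, the barrier, counted from the separated molecules, moves by 0.4 kcal/mol when enthalpy takes the place of electronic energy at B3LYP-D3(BJ)/def2-SVP in the gas phase: the two values count as about the same.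

Free energy comes next, and the board now holds a barrier that comes to 29.8 kcal/mol in free energy (harmonic, 1 atm) above the separated molecules at ωB97M-V/def2-TZVP//B3LYP-D3(BJ)/def2-SVP in the gas phase. Seen the same way again, the barrier, counted from the separated molecules, rises by 14.4 kcal/mol when free energy (harmonic, 1 atm) takes the place of electronic energy at B3LYP-D3(BJ)/def2-SVP in the gas phase.

Then we turn to the low modes, and the entry is a barrier that comes to 29.8 kcal/mol in free energy (low modes after Grimme, 1 atm) above the separated molecules at ωB97M-V/def2-TZVP//B3LYP-D3(BJ)/def2-SVP in the gas phase.

Now the standard state, where the harmonic entry is a barrier that comes to 27.9 kcal/mol in free energy (harmonic, 1 M) above the separated molecules at ωB97M-V/def2-TZVP//B3LYP-D3(BJ)/def2-SVP in the gas phase. Its partner for the low modes is a barrier that comes to 27.9 kcal/mol in free energy (low modes after Grimme, 1 M) above the separated molecules at ωB97M-V/def2-TZVP//B3LYP-D3(BJ)/def2-SVP in the gas phase.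

We leave the kind of energy alone now and change the level, with the structures held as they are. Keeping the structures of the saddle point and of the minima on both sides as B3LYP-D3(BJ)/def2-SVP gave them, the barrier in electronic energy above the separated molecules in the gas phase is 12.6 kcal/mol at B3LYP-D3(BJ)/def2-SVP, 14.7 kcal/mol at B3LYP-D3(BJ)/def2-TZVP, 15.7 kcal/mol at ωB97X-D/def2-SVP and 15.4 kcal/mol at ωB97M-V/def2-TZVP. Going down that line, in electronic energy in the gas phase, the change from B3LYP-D3(BJ)/def2-SVP to B3LYP-D3(BJ)/def2-TZVP//B3LYP-D3(BJ)/def2-SVP raises the barrier, counted from the separated molecules, by 2.1 kcal/mol. Along the same line, in electronic energy in the gas phase, the change from B3LYP-D3(BJ)/def2-SVP to ωB97X-D/def2-SVP//B3LYP-D3(BJ)/def2-SVP raises the barrier, counted from the separated molecules, by 3.1 kcal/mol.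

Where does the step lead, once the ring has closed?

The step shows a reaction energy of -54.3 kcal/mol in electronic energy between the minima at the two ends of the path at ωB97M-V/def2-TZVP//B3LYP-D3(BJ)/def2-SVP in the gas phase.

The same path carries a reaction energy of -48.6 kcal/mol in electronic energy between the minima at the two ends of the path at B3LYP-D3(BJ)/def2-SVP in the gas phase.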